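`CC(=O)/[CH:1]=[N+:2](/C)[O-:6].C[C:7](C)=[CH:5][N+](=O)[O-]`

The bonds to be made are C1-C5 and O6-C7, in the step `CC(=O)/[CH:1]=[N+:2](/C)[O-:6].C[C:7](C)=[CH:5][N+](=O)[O-]>>CC(=O)[C@H:1]1[N:2](C)[O:6][C:7](C)(C)[C@@H:5]1[N+](=O)[O-]`. C1-N2 drops to a single bond, and C5-C7 drops to a single bond. Read from the drawing, C1, N2, O6, C7 and C5 end up in a ring of five atoms. The step drawn here, read from left to right, is a 1,3-dipolar cycloaddition of a nitrone to an alkene. The saddle point considered here is endo, and s-cis at the carbonyl group on C1.

Before any barrier is quoted, three things have to be known. From which starting point is it counted? Which method gives the energy? What medium surrounds the molecules? A convention has to be fixed for all of these: unless something else is named, barriers are counted from the separated molecules and given in electronic energy, in the gas phase, at ωB97M-V/def2-TZVP//B3LYP-D3(BJ)/def2-SVP. On that footing the step faces a barrier of 9.6 kcal/mol above the separated molecules, in electronic energy at ωB97M-V/def2-TZVP//B3LYP-D3(BJ)/def2-SVP in the gas phase.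

Is that the number, then? It depends on what the molecules are taken to start from. The other count comes to a barrier of 16.6 kcal/mol above the complex of the two partners, in electronic energy at ωB97M-V/def2-TZVP//B3LYP-D3(BJ)/def2-SVP in the gas phase. How far apart do the two zeros lie with the method that produced the geometries? Counted from the complex of the two partners the barrier in electronic energy at B3LYP-D3(BJ)/def2-SVP in the gas phase is 10.7 kcal/mol higher than counted from the separated molecules. One caution: in a basis of this size each partner borrows the other's basis functions once the two are close, which lowers the complex and the transition state by a few kcal/mol against the separated molecules (basis-set superposition).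

Now the method. What happens to the count from the separated molecules when only the energy evaluation changes? Keeping the structures of the saddle point and of the minima on both sides as B3LYP-D3(BJ)/def2-SVP gave them, the barrier in electronic energy above the separated molecules in the gas phase is 6.0 kcal/mol at B3LYP-D3(BJ)/def2-SVP, 10.7 kcal/mol at M06-2X/def2-TZVP, 10.0 kcal/mol at PBE0-D3(BJ)/def2-TZVP, 7.1 kcal/mol at ωB97X-D/def2-SVP and 9.6 kcal/mol at ωB97M-V/def2-TZVP. Each of those values can also be held against the method that produced the geometries, and two such differences are on hand. From B3LYP-D3(BJ)/def2-SVP to M06-2X/def2-TZVP//B3LYP-D3(BJ)/def2-SVP the barrier, counted from the separated molecules, rises by 4.7 kcal/mol; both barriers are in electronic energy in the gas phase. Next, from B3LYP-D3(BJ)/def2-SVP to PBE0-D3(BJ)/def2-TZVP//B3LYP-D3(BJ)/def2-SVP the barrier, counted from the separated molecules, rises by 4.0 kcal/mol; both barriers are in electronic energy in the gas phase.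

Last comes the medium. What happens to the barrier once a continuum surrounds the molecules? Two models of one solvent come first: going from the gas phase to a conductor-like polarizable continuum model of acetonitrile at B3LYP-D3(BJ)/def2-SVP, in electronic energy, raises the barrier, counted from the separated molecules, by 3.0 kcal/mol, and going from the gas phase to the SMD (solvation model based on density) continuum model of acetonitrile at B3LYP-D3(BJ)/def2-SVP, in electronic energy, raises the barrier, counted from the separated molecules, by 3.2 kcal/mol. Turning to the other solvent, going from the gas phase to a conductor-like polarizable continuum model of toluene at B3LYP-D3(BJ)/def2-SVP, in electronic energy, raises the barrier, counted from the separated molecules, by 1.6 kcal/mol, and going from the gas phase to the SMD (solvation model based on density) continuum model of toluene at B3LYP-D3(BJ)/def2-SVP, in electronic energy, raises the barrier, counted from the separated molecules, by 3.1 kcal/mol.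

Where does the step lead once the ring is closed? The path ends on a reaction energy that comes to -17.8 kcal/mol between the minima at the two ends of the path, in electronic energy at B3LYP-D3(BJ)/def2-SVP in the gas phase. The same path also carries a reaction energy that comes to -27.8 kcal/mol between the minima at the two ends of the path, in electronic energy at ωB97M-V/def2-TZVP//B3LYP-D3(BJ)/def2-SVP in the gas phase.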